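Here is the reaction as drawn: `O=[N+]([O-])c1cccc([N+:10](=[CH2:8])[CH-:9]/[CH:6]=[CH:3]\[CH3:2])c1>>O=[N+]([O-])c1cccc([N:10]([CH3:8])/[CH:9]=[CH:6]\[CH:3]=[CH2:2])c1`.

What sits on the reacting atoms? On the left, you find C2 as a methyl carbon carrying H2. It is bonded to C3, one end of the C3-C6 double bond. C8 is a methylene carbon, double-bonded to N10. N10 carries a positive formal charge and a benzene ring with a nitro group in the meta position. Its third neighbour, C9, carries a negative formal charge and one hydrogen, and C9 is joined to C6.

The step drawn here, read from left to right, is a [1,6] shift of hydrogen from a methyl group, cis to the dipole on the far carbon of the vinyl group, to the methylene end of a vinyl azomethine ylide, giving an N-methyl-1-aminodiene.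

Which bonds must change? H2-C2 breaks and H2-C8 forms. H2 thus passes between the two ends of the chain C2, C3, C6, C9, N10, C8. And what do you see along that chain? C2-C3 rises to a double bond, C3-C6 drops to a single bond, C6-C9 rises to a double bond, and N10-C8 drops to a single bond.

Now look at what is new in the product, `[CH2:2]=[CH:3]/[CH:6]=[CH:9]\[N:10]([CH3:8])c1cccc([N+](=O)[O-])c1`. C8 is a methyl carbon on a neutral N10, C2 is a terminal methylene carbon, and C9 has lost its formal charge. The new C6-C9 double bond carries N10 and C3 cis to each other.

Geometries from B3LYP-D3(BJ)/def2-SVP; on them electronic energies in the gas phase, barriers from the reactant at its lowest located minimum.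

3.4 kcal/mol at B3LYP-D3(BJ)/def2-SVP, 4.9 kcal/mol at ωB97M-V/def2-TZVP: this step's barrier moves by +1.5 kcal/mol between the two.

The moves of 127 steps computed alike in its class have the median +2.3 kcal/mol; eight of ten are found in the span from +1.2 kcal/mol to +3.3 kcal/mol: this step lies inside that span.

Take what B3LYP-D3(BJ)/def2-SVP gives for the barrier of a next step computed alike, add the class's median, and the result estimates the ωB97M-V/def2-TZVP barrier within an allowance of 1.1 kcal/mol: in eight of ten cases or more a counted step stayed within the allowance.

If nothing is added, this step's barrier at B3LYP-D3(BJ)/def2-SVP is 1.5 kcal/mol off the one at ωB97M-V/def2-TZVP; the median puts the sum at 5.7 kcal/mol, a distance of 0.8 kcal/mol: within the allowance.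

This step belongs to the 127 steps counted.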